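Student: What would someone who sees only the two structures say about this ring closure, and how high does the barrier come out?

Tutor: On seeing the structures, the forecaster thought of a cycloaddition in which a three-atom unit closes onto a triple bond. Let me name the molecules so that we speak of the same atoms: partner A is `[CH2:5]=[N+:7](C)[N-:3]C(=O)OC`, which bears N3, C5 and N7, and partner B is `[CH:4]#[C:8]Cl`, which bears C4 and C8. As drawn, N7 carries the positive formal charge and a methyl group, and it stands between the methylene carbon C5 and the negatively charged N3, which bears the ester-type group. In partner B the chlorine sits on C8, and C4 is the terminal carbon with its hydrogen. The C5-C8 bond forms and the N3-C4 bond forms, so a five-membered ring closes.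

Now the reasoning. The forecaster reasoned that the group on N3 would draw the negative charge toward its carbonyl, and so mistook N3 for the weaker nucleophile of the two ends, though in an azomethine imine such as partner A this terminal nitrogen is the nucleophilic end. It thought, also mistakenly, that the occupied frontier orbital of partner A would be concentrated on C5, when that orbital is in fact larger on N3. The forecaster therefore expected the carbon-carbon contact to be the tighter one at the saddle point, and it expected the nitrogen-carbon contact to be the more stretched one. As to the height, the forecaster argued that the stabilised three-atom unit and the weakly activated triple bond should give an ordinary climb for this family of reactions. For the look of the saddle point, the forecaster pictured both new bonds still stretched and the triple bond partly bent, and it concluded that the transition state should be central.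

Then the calculation, starting with geometry. In the optimised saddle point there is a C5-C8 distance of 2.23 Å at the transition state. On that contact, the forecast of 2.20 Å for C5-C8 was 0.03 Å too short, which counts as a hit. The other closing contact shows an N3-C4 distance of 2.37 Å. The forecast of 2.45 Å for N3-C4 was 0.08 Å too long, which counts as a hit.

For the climb we need a convention: unless something else is named, an energy here is a free energy (low modes after Grimme, 1 M) at ωB97M-V/def2-TZVP on geometries from B3LYP-D3(BJ)/def2-SVP in the gas phase, and a barrier is counted from the complex of the two partners. The calculation finds a barrier in free energy (low modes after Grimme, 1 M) above the complex of the two partners at ωB97M-V/def2-TZVP//B3LYP-D3(BJ)/def2-SVP in the gas phase that comes to 15.6 kcal/mol. Set against this number, the blind forecast of 22.0 kcal/mol for the barrier in free energy (low modes after Grimme, 1 M) above the complex of the two partners at ωB97M-V/def2-TZVP//B3LYP-D3(BJ)/def2-SVP in the gas phase was 6.4 kcal/mol too high.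

What remains is how far the bonding has come at the saddle point. A word on the measures: bond orders are Wiberg bond orders in the IAO basis and charges are IAO charges, at B3LYP-D3(BJ)/def2-SVP. By these measures, C5-C8 has made 30% of its change in bond order at the transition state, and N3-C4 has made 20% of its change in bond order. Over both contacts, the two forming bonds have made 25% of their change in bond order on average. Concerning the position of the saddle point along the path, the blind forecast that the transition state would be central does not hold: this is an early transition state.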